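A: Read the left side of `Brc1ccc(CC[S@H+:9][SiH2-:1])cc1>>Brc1ccc(CC[S:9][SiH3:1])cc1`. S9 carries three groups: H9, Si1 and a two-carbon chain that ends in a six-membered ring with bromine at the para position. Si1 carries S9 and two unnamed hydrogens.

B: And the formal charges on the left?

A: Plus on S9, minus on Si1, on neighbouring atoms. The right side shows neither charge.

B: Count the neighbours on each side.

A: Si1 has three on the left: S9 and the two unnamed hydrogens. On the right it has four: S9, H9 and the same two hydrogens. S9 has three on the left and two on the right, Si1 and the chain.

B: Then the drawing asks for two changes, both at H9.

A: Yes. Si1-H9 forms and S9-H9 breaks. H9 is the one atom that changes partner. Si1-S9 is drawn as a single bond on both sides.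

B: And the rest of the molecule?

A: The chain, the ring and the bromine are drawn alike on both sides, and they carry no labels.

B: What class of step is this?

A: The step drawn here, read from left to right, is a shift of a hydrogen from sulfur to silicon in the Lewis adduct of a silylene with a single thiol molecule, the second half of the insertion into the S-H bond, computed in the gas phase.

B: On what footing do we read the numbers?

A: Unless the sentence names something else, read every energy as electronic energy at B3LYP-D3(BJ)/def2-SVP in the gas phase and every barrier as measured from the minimum at the reactant end of the path. Bond orders are Wiberg bond orders in the IAO basis.

B: Which atoms do we watch along the path?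

A: H9 and its two neighbours. Take Si1-H9 and S9-H9: the point at 6% of the stretch of the path in which the bonds change has an electronic energy at B3LYP-D3(BJ)/def2-SVP in the gas phase of 8.2 kcal/mol above the minimum at the reactant end of the path, with 2.24 Å for Si1-H9 (bond order 0.07), 1.37 Å for S9-H9 (0.89). Along the path the bonds change in one stage.

B: Where does the transition state lie?

A: The transition state lies at 63% of the stretch of the path in which the bonds change. Judged by how far the bond changes have come, the transition state is late.

B: How high is the transition state?

A: The climb comes out as a barrier that comes to 13.4 kcal/mol above the minimum at the reactant end of the path, in electronic energy at B3LYP-D3(BJ)/def2-SVP in the gas phase. Next to it stands a barrier that comes to 18.0 kcal/mol above the minimum at the reactant end of the path, in electronic energy at ωB97M-V/def2-TZVP//B3LYP-D3(BJ)/def2-SVP in the gas phase.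

B: Past the transition state, where do Si1-H9 and S9-H9 stand?

A: The point at 95% of the stretch of the path in which the bonds change has an electronic energy at B3LYP-D3(BJ)/def2-SVP in the gas phase of 7.8 kcal/mol above the minimum at the reactant end of the path, with 1.51 Å for Si1-H9 (bond order 0.85), 2.01 Å for S9-H9 (0.12). The point at 95% of that stretch is not the path's end: its energy stands 54.4 kcal/mol above the minimum at the product end of the path. The step as drawn carries a reaction energy of -46.6 kcal/mol between the minima at the two ends of the path, in electronic energy at B3LYP-D3(BJ)/def2-SVP in the gas phase.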